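How far off was the forecast for this step, made from nothing but the structures?

Start with what the forecaster could see, and what it could not. It had the drawing of the reaction, `COC(=O)C[N:8]=[N+:6]=[N-:2].CO[C:7](C)=[CH2:4]>>COC(=O)C[N:8]1[N:6]=[N:2][CH2:4][C@@:7]1(C)OC`, together with the list of bonds that change, the level, the medium and what was asked. It had no number from the calculation: no energy, no length, no bond order.

The step drawn here, read from left to right, is a 1,3-dipolar cycloaddition of an azide to an alkene.

Partner A is `COC(=O)C[N:8]=[N+:6]=[N-:2]`, which bears N2, N6 and N8, and partner B is `[CH2:4]=[C:7](C)OC`, which bears C4 and C7.

Read the drawing atom by atom. N8 carries the chain with the ester group, and N2 is the terminal nitrogen of the azide. C7 bears the methoxy group and the methyl group, and C4 is the methylene end. Two bonds form, N8-C7 and N2-C4, and they close a five-membered ring of N8, N6, N2, C4 and C7.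

Now follow the forecaster. The forecaster reasoned that the methoxy group on C7 would push electron density onto C4. It reasoned that C4 would be the nucleophilic end, and that N2 would be the azide end most able to accept electrons. The forecaster expected this contact to be the dominant interaction, with N2-C4 well along at the saddle point. It expected N8-C7 to trail at a clearly longer distance, because C7 would end up quaternary. It guessed one distance for each bond.

The barrier came next. The forecaster thought the azide would have to bend at a cost, and it thought the donor on the alkene would lower that cost. It guessed one figure for the barrier from that balance. The forecaster pictured the ring as partly closed, so it judged the transition state central.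

Now the calculation. The saddle point that joins the two sides carries a single imaginary frequency of 350i cm-1. Begin with the bond from the terminal nitrogen to the methylene end. The optimised structure has N2-C4 measuring 2.05 Å at the transition state. The forecast of 2.10 Å for N2-C4 came out 0.05 Å too long, which counts as a hit. The other new bond comes in with N8-C7 measuring 2.30 Å. The forecast of 2.45 Å for N8-C7 came out 0.15 Å too long, which counts as a hit. For scale, the ring in the product has N2-C4 measuring 1.48 Å at the product end of the path and N8-C7 measuring 1.47 Å.

How far have these bonds come at the saddle point? For that question, the charges are IAO charges and the bond orders are of Wiberg's kind, in the IAO basis, at B3LYP-D3(BJ)/def2-SVP. The structure carries an N2-C4 bond order of 0.43 at the transition state and an N8-C7 bond order of 0.22. The neighbouring bonds of the azide and the alkene stand at an N8-N6 bond order of 1.40, an N6-N2 bond order of 2.02 and a C7-C4 bond order of 1.43. Counted as progress, N2-C4 has made 43% of its change in bond order, and N8-C7 has made 24% of its change in bond order. On average the two forming bonds stand at 33% of their change in bond order. On the look of this saddle point, the blind forecast that the transition state would be central does not hold: this is an early transition state.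

That leaves the energies, and here the level is ωB97M-V/def2-TZVP//B3LYP-D3(BJ)/def2-SVP in the gas phase, energies are told in electronic energy and a barrier is measured from the separated molecules, save where something else is named. Across the whole step the calculation gives a -32.2 kcal/mol reaction energy at ωB97M-V/def2-TZVP//B3LYP-D3(BJ)/def2-SVP in the gas phase, in electronic energy, between the separate, relaxed molecules of the two sides. For the climb to the saddle point, one set of structures, the saddle point and the minima on both sides as optimised at B3LYP-D3(BJ)/def2-SVP, gives a barrier in electronic energy above the separated molecules in the gas phase of 11.9 kcal/mol at B3LYP-D3(BJ)/def2-SVP, 22.3 kcal/mol at M06-2X/def2-TZVP, 12.3 kcal/mol at PBE0-D3(BJ)/def2-SVP, 21.2 kcal/mol at ωB97X-D/def2-TZVP and 19.4 kcal/mol at ωB97M-V/def2-TZVP. The blind forecast of 17.0 kcal/mol for the barrier in electronic energy above the separated molecules at ωB97M-V/def2-TZVP//B3LYP-D3(BJ)/def2-SVP in the gas phase came out 2.4 kcal/mol too low.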